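The formyl member: `CO[C:3]1=[C:4](C=O)[C@H:5]2CC[C@@H:9]1[C:8]2=[O:6]>>CO[C:3]1=[CH:9]CC[CH:5]=[C:4]1C=O.[C-:8]#[O+:6]`. The trifluoromethyl member: `CO[C:3]1=[C:4](C(F)(F)F)[C@H:5]2CC[C@@H:9]1[C:8]2=[O:6]>>CO[C:3]1=[CH:9]CC[CH:5]=[C:4]1C(F)(F)F.[C-:8]#[O+:6]`.

The pair shown is made of two reactions of a single class: each time, from left to right as drawn, a cheletropic loss of carbon monoxide from a cyclic ketone to a diene.

One change separates the two structures: the group on C4 is formyl in the formyl member and trifluoromethyl in the trifluoromethyl member. Left-hand side of each: a bridged bicyclic ketone, a six-membered ring spanned by a one-carbon carbonyl bridge. That bridge carbon is C8, double-bonded to O6 and bonded to both C5 and C9; C3 carries a methoxy group and a double bond to C4. Right-hand side of each: two separate molecules, carbon monoxide and a six-membered ring with two carbon-carbon double bonds. The bond changes are the same in both members. C5-C8 is lost, and C9-C8 is lost. C5-C4 rises to a double bond. C3-C9 rises to a double bond. C4-C3 drops to a single bond. C8-O6 is double on the left and triple on the right. On both sides the changed group is bonded directly to C4, itself an atom whose bonds change, and C4 has C3 and C5 as neighbours. On the left, C8 stands two bonds away from C4.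

The reaction energies compared are electronic ones, for the gas phase; lower means further towards the negative; at 1.0 kcal/mol or less apart, two reaction energies are too close to call; the four numbers rest on the structures optimised at B3LYP-D3(BJ)/def2-SVP; for both members the reaction energy is taken between the separate, relaxed molecules of the two sides, right-hand side less left-hand side.

The formyl member's reaction energy at B3LYP/def2-SVP amounts to 8.3 kcal/mol, the trifluoromethyl member's to 4.8 kcal/mol, so that the trifluoromethyl member lies 3.5 kcal/mol lower.

The formyl member has a reaction energy of 12.8 kcal/mol at B3LYP-D3(BJ)/def2-SVP, the trifluoromethyl member one of 8.9 kcal/mol; the difference comes to 3.9 kcal/mol, and the lower value belongs to the trifluoromethyl member.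

Run the trifluoromethyl member's reaction forwards and the formyl member's backwards, on paper: the energy of that exchange is the trifluoromethyl member's reaction energy less the formyl member's.

The shifts from B3LYP/def2-SVP to B3LYP-D3(BJ)/def2-SVP are +4.5 kcal/mol (the formyl member) and +4.1 kcal/mol (the trifluoromethyl member); with its sign, the difference is -3.5 kcal/mol before and -3.9 kcal/mol after the change, 0.4 kcal/mol apart.

For this class the count runs over 320 pairs, which draw on 264 reactions: the median shift of a reaction energy is 3.9 kcal/mol in size, the median change of a difference 0.2 kcal/mol; eight in ten differences change by 0.4 kcal/mol or less; a lower member can be named at B3LYP/def2-SVP in 192 pairs: at B3LYP-D3(BJ)/def2-SVP the same member is lower in 178, the other in none, and the call is too close in 14; this pair was itself counted for the class.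

If a further pair from the class is to be judged, take the difference as it stands at B3LYP/def2-SVP and use that value at B3LYP-D3(BJ)/def2-SVP: eight pairs out of ten stay within 0.4 kcal/mol; the lower member stays the lower in 178 of 192 pairs that can be ranked; one reaction energy alone shifts by 3.9 kcal/mol in the median, at least double the 0.2 kcal/mol of a difference; the 0.4 kcal/mol reflects how the differences scatter, not how accurate either level is.

For this pair the rule is off by 0.4 kcal/mol, a miss within the 0.4 kcal/mol that covers eight pairs in ten; at B3LYP/def2-SVP as at B3LYP-D3(BJ)/def2-SVP, the lower reaction energy belongs to the trifluoromethyl member.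

How often such an estimate holds was counted on some computed cases of the class; for further cases it may hold less often.

B3LYP-D3(BJ)/def2-SVP puts the reaction energies too high: on the same geometries ωB97M-V/def2-TZVP gives +7.5 kcal/mol for the formyl member and +5.2 kcal/mol for the trifluoromethyl member.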